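`F[C:6]([CH:4]=[CH2:1])=[CH2:2].c1csc([CH:5]=[O:7])c1>>F[C:6]1=[CH:4][CH2:1][C@H:5](c2cccs2)[O:7][CH2:2]1`

`C[C:6]([CH:4]=[CH2:1])=[CH2:2].c1csc([CH:5]=[O:7])c1>>C[C:6]1=[CH:4][CH2:1][C@H:5](c2cccs2)[O:7][CH2:2]1`

The two reactions shown share their class: either one, taken from left to right as drawn, is a hetero-Diels-Alder reaction of a diene with a heterodienophile.

Same in both reactions: the aldehyde on the left-hand side, a thiophene ring carrying the carbonyl carbon C5 with its oxygen O7. Beside it on the left stands the diene, a separate molecule, four carbons in a chain in the order C1, C4, C6, C2, with its double bonds at the two ends of the chain. On the right-hand side there is one molecule: a six-membered ring of C1, C4, C6, C2, O7 and C5, with the thiophene ring on C5. Two bonds form: C1-C5 and C2-O7. C1-C4 drops to a single bond, C6-C2 drops to a single bond, and C5-O7 drops to a single bond. C4-C6 rises to a double bond, the one double bond of the new ring. The one group changed is the group on C6: fluorine in the fluoro member, a methyl group in the methyl member. On both sides it sits directly on C6, an atom whose bonds change. C6 takes part in neither new bond, but it is next to C2, which carries the new bond to O7.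

Neither the kind of energy nor the medium changes: each number is an electronic reaction energy in the gas phase; the four numbers rest on the structures optimised at B3LYP-D3(BJ)/def2-SVP; both reaction energies are defined alike: the difference between the separate, relaxed molecules of the two sides, with the left-hand side subtracted; a difference of 1.0 kcal/mol or less is too close to call; above that, the lower reaction energy is the more negative or less positive one.

The fluoro member's reaction energy at M06-2X/def2-TZVP amounts to -21.6 kcal/mol, the methyl member's to -23.5 kcal/mol; the difference comes to 1.9 kcal/mol, and the lower value belongs to the methyl member.

The reaction energies at ωB97M-V/def2-TZVP are -21.4 kcal/mol (the fluoro member) and -23.4 kcal/mol (the methyl member); the methyl member's reaction energy is the lower of the two, by 2.0 kcal/mol.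

The difference, the methyl member's reaction energy less the fluoro member's, is what a formal exchange would cost or give: the methyl member's reaction forwards together with the fluoro member's backwards.

Putting ωB97M-V/def2-TZVP in place of M06-2X/def2-TZVP shifts the fluoro member's reaction energy by +0.2 kcal/mol and the methyl member's by +0.1 kcal/mol; the difference reads -1.9 kcal/mol at M06-2X/def2-TZVP and -2.0 kcal/mol at ωB97M-V/def2-TZVP and so changes by 0.1 kcal/mol.

From 530 reactions of this class 527 pairs were formed and counted: this change of level shifts a reaction energy by 0.7 kcal/mol and the difference within a pair by 0.2 kcal/mol, median sizes; in eight pairs out of ten the difference changes by at most 0.5 kcal/mol; a lower member is named at M06-2X/def2-TZVP in 373 pairs; at ωB97M-V/def2-TZVP that member stays lower in 354, gives way in none, and the call is too close in 19; this pair was itself counted.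

On a further pair from this class, no correction is applied: the difference at M06-2X/def2-TZVP is taken over at ωB97M-V/def2-TZVP, and eight times out of ten that misses by 0.5 kcal/mol or less; the ranking is kept in 354 of 373 ranked pairs; the 0.2 kcal/mol of a difference compares with 0.7 kcal/mol for a reaction energy on its own: at least double; the counts compare one setting with the other and give no verdict on either level.

For this pair the rule is off by 0.1 kcal/mol, a miss within the 0.5 kcal/mol that covers eight pairs in ten; and the methyl member keeps the lower reaction energy from M06-2X/def2-TZVP to ωB97M-V/def2-TZVP.

How often such an estimate holds was counted on some computed cases of the class; for further cases it may hold less often.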